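How high is the barrier for this palladium step? Let us begin with the drawing, start and end together: `[Pd:6](<-[P:5](C1CCCCC1)(C1CCCCC1)c1ccccc1-c1c(cccc1OC)OC)([C@@H:4]([CH2:1]c1ccccc1OC(=O)[C@H]1NC(=O)CC1)C(OC)=O)[Br:3]>>[PdH:6]<-1(<-[P:5](C2CCCCC2)(c2c(-c3c(cccc3OC)OC)cccc2)C2CCCCC2)([Br:3])<-[CH:1](=[CH:4]1C(OC)=O)c1c(cccc1)OC([C@@H]1CCC(=O)N1)=O`. The step is the loss of a beta hydrogen from a palladium alkyl to the metal. The figures below all come from the same source. The energies and coordinates were taken from OrbMol v2, a neural network potential. Arrows mark atoms through which ligands lend electrons to the metal, and neighbouring carbons with arrows are held side-on as one unit. By the drawing, Pd6-H1 forms, and C1-H1 breaks; C1 joins Pd6 as part of the bound alkene. C1 carries a benzene ring, and the ring position beside that bond holds an ester oxygen whose acyl side ends in a five-membered lactam, while C4 carries a methyl ester. The ligands on Pd6 at the start include a dimethoxybiphenylyl dicyclohexylphosphine and bromide. Though it is not drawn, at the start H1 and C1 are already held by Pd6, an agostic contact. At the start C4 stands across Pd6 from P5, at the end the former H1 from Br3; forms with the ligands rearranged were not examined. At the end the two groups on the bound alkene stand on one side of the double bond.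

A forecaster saw the drawing, the kind of step and a note on the starting form, and no number, and it reasoned that the agostic start had already paid for opening a site and bringing the hydrogen in, leaving only a short shift within a compact ring of Pd6, C4, C1 and H1, so the barrier looked small. It judged that the large phosphine with its dimethoxybiaryl arm kept the metal short of ligands and suited this compact shape, that bromide was a weak partner and would sit comfortably opposite the growing hydride, and that C4 would stay opposite P5. The ester on C4, it reasoned, drained that carbon and tightened its hold on the metal, which worked slightly against release, whereas the aryl on C1 helped by steadying the forming alkene and by letting H1 shift more easily. It gave the crowding from the ester-bearing substituent little weight in the transfer itself. For the end it set the kept alkene and a strong bond from metal to hydride against the lost alkyl bond and the lost bond from carbon to hydrogen, and it took the alkene, conjugated with aryl and ester yet a poor, hindered donor opposite a firmly held phosphine, to leave the step about level and a little uphill. Transfers from agostic states, it held, reach late, hydride-like saddle points, with Pd6-H1 almost formed and C1-H1 well stretched.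

Now turn to the calculation. OrbMol v2 approximates ωB97M-V/def2-TZVPD, and a small network trained at that level on similar steps corrected the electronic energies. Energies come first, then the distances. Gas-phase electronic energy is meant, counted from the starting form. The step costs a climb of 4.3 kcal/mol to the saddle point. One initial conformer lies behind the barrier. The guess for the barrier, 5.0 kcal/mol, ended up 0.7 kcal/mol too high. The second minimum sits 2.7 kcal/mol above the first. For the end minus the start the guess came to 2.0 kcal/mol, 0.7 kcal/mol too low. In one direction, forward or back, the barrier lies near the method's error. Note too that zero-point energy is missing from the electronic energies, while a hydrogen moves in this step.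

Follow the hydrogen next. At the outset C1-H1 is 1.18 Å, at the top 1.67 Å. On C1-H1 in the transition structure the forecaster offered 1.47 Å, which is 0.20 Å too short. At the top Pd6-H1 is 1.54 Å, at the finish 1.52 Å. On Pd6-H1 in the transition state the forecaster named 1.60 Å, which is 0.06 Å too long. The remaining bonds complete the picture. Pd6-C1 is 2.33 Å at the outset and 2.21 Å at the top, while Pd6-C4 is 2.02 Å at the outset, 2.13 Å at the top and 2.22 Å at the finish. Pd6-P5 moves from 2.40 Å through 2.32 Å at the top to 2.27 Å, and Pd6-Br3 goes from 2.45 Å through 2.51 Å at the top to 2.54 Å. C4-C1 goes from 1.49 Å at the outset to 1.41 Å at the top and to 1.37 Å at the finish.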